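`CCS/[CH:2]=[CH:9]/[CH:6]=[CH2:8].FC[CH:5]=[O:4]`

Question: what does an ethylthio group on C2 do to the barrier for the ring closure between a diene and an aldehyde, and what does it do at the transition state?

The reaction of the ethylthio member is drawn as `CCS/[CH:2]=[CH:9]/[CH:6]=[CH2:8].FC[CH:5]=[O:4]>>CCS[C@@H:2]1[CH:9]=[CH:6][CH2:8][O:4][C@@H:5]1CF`. Here the sulfur of the ethylthio group sits directly on C2, a carbon that receives a new bond. The hydrogen member joins the diene `[CH2:2]=[CH:9][CH:6]=[CH2:8]` to the same aldehyde `[O:4]=[CH:5]CF`, and C2 carries a hydrogen in that position. In both members C5 carries the fluoromethyl group, and C8 is a methylene end. C2-C5 forms and C8-O4 forms. C2-C9 drops to a single bond, C6-C8 drops to a single bond, C5-O4 drops to a single bond, and C9-C6 rises to a double bond. The drawn product ring has six atoms: C2, C9, C6, C8, O4 and C5.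

The forecaster reasoned that the fluoromethyl group would make the carbonyl carbon more electrophilic. It reasoned that the sulfur lone pair would make the diene a better donor and, mistakenly, that it would make C2 a nucleophilic partner for C5 (a donor on C2 in fact makes the far end, C8, the nucleophilic one). On that reasoning, the forecaster judged that this electronic gain should outweigh the cost of the group at a forming bond. The forecaster expected the ethylthio member to have the lower barrier by a moderate margin.

The level is ωB97M-V/def2-TZVP//B3LYP-D3(BJ)/def2-SVP in the gas phase, the energies are given in electronic energy and a barrier is counted from the separated molecules, unless something else is named. As to the order of the two members, the blind forecast that the ethylthio member would have the lower barrier does not hold: the barrier in electronic energy above the separated molecules at ωB97M-V/def2-TZVP//B3LYP-D3(BJ)/def2-SVP in the gas phase for the hydrogen member, 22.3 kcal/mol, is lower than that for the ethylthio member, 25.3 kcal/mol. The blind forecast of 3.0 kcal/mol for the gap by which the ethylthio member would lie below the other, both barriers taken in electronic energy above the separated molecules at ωB97M-V/def2-TZVP//B3LYP-D3(BJ)/def2-SVP in the gas phase, came out 6.0 kcal/mol too large. From one member to the other, the barrier in electronic energy above the separated molecules at ωB97M-V/def2-TZVP//B3LYP-D3(BJ)/def2-SVP in the gas phase of the ethylthio member lies 3.0 kcal/mol above that of the hydrogen member.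

Now the two transition states. Bond orders are Wiberg bond orders in the IAO basis, at B3LYP-D3(BJ)/def2-SVP. The bond to ask about next is C2-C5, the one on the carbon that carries the change. The two members are about the same in the mean share of their change in bond order that the two forming bonds have made and the share of its change in bond order that C2-C5 has made, all at the transition state. At the other end of the diene stands C8-O4, and the share of its change in bond order that C8-O4 has made at the transition state of the hydrogen member, 35%, is smaller than that at the transition state of the ethylthio member, 44%. Within the ethylthio member, C2-C5 and C8-O4 are about equally far along at the transition state of the ethylthio member. How evenly do the two new bonds form? The synchronicity at the transition state of the ethylthio member, 0.98, is larger than that at the transition state of the hydrogen member, 0.86. As for the place of the saddle point on the path, the transition state is central in both members.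

The step ends at the products `CCS[C@@H]1C=CCO[C@@H]1CF` and `FC[C@@H]1CC=CCO1`, and the reaction energy in electronic energy between the separate, relaxed molecules of the two sides at ωB97M-V/def2-TZVP//B3LYP-D3(BJ)/def2-SVP in the gas phase for the hydrogen member, -29.8 kcal/mol, is lower than that for the ethylthio member, -27.9 kcal/mol. For a second look at the two barriers, the barrier in electronic energy above the separated molecules at B3LYP-D3(BJ)/def2-SVP in the gas phase for the hydrogen member, 16.4 kcal/mol, is lower than that for the ethylthio member, 18.4 kcal/mol.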